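Exam question: given the reaction `CC(C)[C@H](NC(=O)c1ccc(-[c:3]2[n:7][n:4][c:8](C)[n:1][n:6]2)cc1)C(=O)S.C1C[C@@H]2C[C@H]1[CH:9]=[CH:11]2>>CC(C)[C@H](NC(=O)c1ccc([C@@:3]23[N:7]=[N:4][C@@:8](C)([N:1]=[N:6]2)[C@H:11]2[C@@H]4CC[C@@H](C4)[C@@H:9]32)cc1)C(=O)S`, what changes at the reacting atoms, and what does the step cost in energy?

Which of the new carbon-carbon bonds has come further at the transition state?

In kind, the step is a cycloaddition of an alkene to a tetrazine, as far as the bicycle that still holds nitrogen.

The substrate holds a six-membered ring of four nitrogens and two carbons. C3 of that ring bears a benzene ring, which carries an amide and, beyond it, a thioacid group; C8 bears a methyl group. In the norbornene, C9 and C11 are the two alkene carbons, and each is bonded to a bridgehead carbon.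

C3-C9 and C8-C11 form, and no bond breaks outright. In the product, C9-C11 turns into a single bond, N7-C3, C3-N6, C8-N4 and C8-N1 drop to single bonds, and N4-N7 and N6-N1 rise to double bonds.

Two questions are open. Do C3 and C8, with their different groups, stand at equal distances from the alkene carbons at the saddle point? And does the ring change evenly on both sides? Both geometries and energies were produced by OrbMol v2, a neural network potential. The potential was trained to match ωB97M-V/def2-TZVPD. A small network taught on similar steps at the potential's target DFT level corrected both geometries and energies.

Here C3-C9 at the saddle point, 2.19 Å, is longer than C8-C11, 2.14 Å. Wiberg bond orders and charges are from GFN2-xTB. The new bonds show C3-C9 with a bond order of 0.27 at the transition state and C8-C11 with a bond order of 0.30. Between the alkene carbons stands C9-C11 with a bond order of 1.51. On the side of C3, the ring has N7-C3 with a bond order of 1.21 and C3-N6 with a bond order of 1.25. On the side of C8, the ring has C8-N4 with a bond order of 1.22 and C8-N1 with a bond order of 1.25. The nitrogen pairs show N4-N7 with a bond order of 1.56 and N6-N1 with a bond order of 1.51.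

Which partner gives charge to the other? The norbornene has given up electron density at the saddle point, and the substrate has taken up electron density at the transition state.

Now the cost: the zero is the two partners' complex, in gas-phase electronic energy.

How high is the step? The calculation arrives at a barrier that comes to 15.0 kcal/mol. And where does the product lie? The step closes with a reaction energy that comes to -21.8 kcal/mol from one end of the path to the other. A single conformer and arrangement of the partners was followed, and a lower one is not ruled out.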